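Study notes for later, starting at the reactant end of the path, the left side of this reaction: `Clc1cccc(C2([S@@H+:5][SiH2-:9])CC2)c1>>Clc1cccc(C2([S:5][SiH3:9])CC2)c1`. Read the left side slowly. A three-membered carbon ring and a benzene ring are joined by a single bond, and the benzene ring carries a chlorine meta to that link. The same carbon of the small ring also carries S5. S5 has three bonds on the left: one to that ring carbon, one to Si9 and one to H5. Si9 holds two further hydrogens. The formal charges sit on exactly these two neighbours, plus on S5 and minus on Si9.

As drawn, from left to right, this step is a shift of a hydrogen from sulfur to silicon in the Lewis adduct of a silylene with a single thiol molecule, the second half of the insertion into the S-H bond, computed in the gas phase.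

Reading the two sides against each other, Si9-H5 forms and S5-H5 breaks. On the right neither S5 nor Si9 carries a formal charge, and Si9 holds three hydrogens, the former H5 among them. The small ring, the benzene ring with its chlorine and the carbon-sulfur link are drawn alike on both sides, so H5 is the atom to watch.

Conventions for these notes, so I don't have to look them up again: the setting, unless another is named: electronic energy, B3LYP-D3(BJ)/def2-SVP, the gas phase, with a barrier measured from the minimum at the reactant end of the path. The bond orders are of Wiberg's kind, in the IAO basis. The path has a single stage.

Now along the path, keeping the eye on H5 and its two neighbours. Take Si9-H5 and S5-H5 on the climb: 27% of the way along the stretch of the path in which the bonds change, the electronic energy at B3LYP-D3(BJ)/def2-SVP in the gas phase lies 11.4 kcal/mol above the minimum at the reactant end of the path; Si9-H5 measures 2.01 Å (bond order 0.18), S5-H5 measures 1.40 Å (0.79).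

Where does the transition state lie? The transition state comes at 60% of the stretch of the path in which the bonds change. And how far have the bond changes themselves come there? Judged by how far the bond changes have come at the transition state, 56% on average (under 40% early, over 60% late), the transition state is central; the per cent of the stretch says where it lies on the way, which is another measure.

How high is that top? The calculation gives a 12.8 kcal/mol barrier at B3LYP-D3(BJ)/def2-SVP in the gas phase, in electronic energy, above the minimum at the reactant end of the path. Beside it stands a 17.0 kcal/mol barrier at ωB97M-V/def2-TZVP//B3LYP-D3(BJ)/def2-SVP in the gas phase, in electronic energy, above the minimum at the reactant end of the path.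

Back to H5, now with Si9-H5 and S5-H5 at the top of the path: 60% of the way along the stretch of the path in which the bonds change, the electronic energy at B3LYP-D3(BJ)/def2-SVP in the gas phase lies 12.8 kcal/mol above the minimum at the reactant end of the path; Si9-H5 measures 1.67 Å (bond order 0.52), S5-H5 measures 1.61 Å (0.45).

From the point at 60% of that stretch the energy has 59.6 kcal/mol yet to fall to the minimum at the product end of the path. The step as a whole comes to a -46.8 kcal/mol reaction energy at B3LYP-D3(BJ)/def2-SVP in the gas phase, in electronic energy, between the minima at the two ends of the path.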